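The case is the following rearrangement: `[H]/[N:3]=[C:6](\C)[O:9][CH2:4][CH:5]=[O:8]>>C[C:6]([NH:3][C@H:5]1[O:8][CH2:4]1)=[O:9]`. Which atom of the aldehyde group is most negative at the transition state of the three places along the path? As drawn, the starting molecule is an acetimidate whose ester oxygen bears a methylene group joined to an aldehyde; the product is an acetamide with an epoxide ring on its nitrogen. N3-C5 and C4-O8 form, and O9-C4 breaks, within a ring of six reacting atoms at the transition state.

Reactant end of the path, transition state, product end: in that order, the labelled atoms' IAO charges, at B3LYP-D3(BJ)/def2-SVP, in e: C5 0.27, 0.22, 0.16; O8 -0.37, -0.60, -0.41; C4 -0.09, -0.05, -0.05; O9 -0.34, -0.43, -0.48; C6 0.36, 0.42, 0.43; N3 -0.50, -0.32, -0.34. O8 is the carbonyl oxygen of the aldehyde and becomes the ring oxygen of the epoxide; O8 is more negative at the transition state than at either end of the path: by 0.23 e than at the reactant end, by 0.19 e than at the product end. N3 is the imine nitrogen, which carries one hydrogen on both sides of the drawing and is the amide nitrogen of the product; on the way to the transition state N3 has become more positive by 0.18 e: the largest such shift among the labelled atoms. Taken together, the labelled atoms bear more charge, whatever its sign, at the transition state than at either end of the path.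

Once more in the order reactant end of the path, transition state, product end, the bonds that change have these Wiberg orders (IAO basis, at B3LYP-D3(BJ)/def2-SVP): N3-C5 0.03, 0.81, 1.01; C4-O8 0.07, 0.42, 0.94; O9-C4 0.94, 0.38, 0.01; C5-O8 1.93, 1.19, 0.93; C6-O9 1.06, 1.47, 1.73; C6-N3 1.83, 1.40, 1.17. N3-C5 joins the imine nitrogen to the aldehyde carbon, and C4-O8 joins the methylene carbon to the former carbonyl oxygen, a new bond that closes the three-membered ring; in the calculation, at the transition state N3-C5, which forms, has gone through 80% of its change in bond order, the most among the bonds that form or break, and C4-O8, which forms, through 40%, the least. Reactant end of the path, transition state, product end: in that order, the sum of the Wiberg orders of the changing bonds that end at one atom: O8 (C4-O8 and C5-O8): 2.00, 1.61, 1.87, the transition state's the lowest of the three; N3 (N3-C5 and C6-N3): 1.86, 2.21, 2.18, the transition state's neither the lowest nor the highest of the three by as much as 0.10. Of every 100 labelled atoms, in the steps computed for this set as this one was, that have two or more changing bonds and are more negative at the transition state than at either end of the path, the sum of these bonds' orders is lowest at the transition state, by 0.10 or more against both ends, in 95, neither lowest nor highest by that much in 5, and highest in 0; O8 is one of the 95 with the lowest sum at the transition state. For the passage of the methylene group from the ester oxygen to the aldehyde oxygen, the calculation gives a barrier in electronic energy above the minimum at the reactant end of the path at ωB97M-V/def2-TZVP//B3LYP-D3(BJ)/def2-SVP in the gas phase that comes to 43.7 kcal/mol.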